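`[H]/N=[C:5](C)\[CH:3]=[C:8](\N)[OH:9]`

Which bonds have to be made and broken among C5, C3, C8 and O9 in this reaction, `[H]/N=[C:5](C)\[CH:3]=[C:8](\N)[OH:9]>>[H]/N=[C:5](/C)[OH:9].N[C:8]#[CH:3]`? In this step, as in every member of its class, a carbon-oxygen bond forms, a carbon-carbon bond breaks, a carbon-oxygen bond breaks and a carbon-carbon double bond becomes a triple bond; the members are steps that start from one molecule, all from a public data set and recomputed here. The class takes in which changing bonds share an atom and leaves out all else in a structure; in size the members go up to 10 non-hydrogen atoms.

What is the starting molecule? It is a single open chain, and its backbone runs from a methyl group through C5 and C3 to C8. C5 is an imine carbon: it bears that methyl group, a double bond to a nitrogen carrying one hydrogen, and a single bond to C3. C3 carries one hydrogen and a double bond to C8. C8 bears an amino group and the hydroxyl oxygen O9.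

Which atoms exchange partners? O9 is bonded to C8 and has to end up on C5. The C5-O9 bond forms, the C5-C3 bond breaks, the C8-O9 bond breaks, and the C8-C3 double bond becomes a triple bond. At the saddle point C5, C3, C8 and O9 form a ring of four atoms.

What comes out of the step? Two molecules appear. In `[H]/N=[C:5](/C)[OH:9]` the new C5-O9 bond gives C5 a hydroxyl group beside its methyl group and imine nitrogen. In `[CH:3]#[C:8]N` the new triple bond joins C8, bearing the amino group, to C3, bearing its hydrogen.

On geometries from B3LYP-D3(BJ)/def2-SVP throughout: electronic energies in the gas phase, with barriers from the minimum at the reactant end of the path.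

-2.7 kcal/mol: by so much this step's barrier moves from M06-2X/def2-TZVP, 95.4 kcal/mol, to ωB97M-V/def2-TZVP, 92.7 kcal/mol. Of its class 87 steps are computed alike: for them that move has a median of -2.3 kcal/mol, and eight of ten lie between -3.5 kcal/mol and -1.5 kcal/mol: this step lies inside that span. Take the barrier at M06-2X/def2-TZVP of a next step computed alike and add the median of its class; the barrier at ωB97M-V/def2-TZVP should lie within 1.2 kcal/mol of that: the sum lay that near in eight of ten or more of the steps counted. Left as it stands, this step's 95.4 kcal/mol at M06-2X/def2-TZVP lies 2.7 kcal/mol from its barrier at ωB97M-V/def2-TZVP; adding the median gives 93.1 kcal/mol and leaves 0.4 kcal/mol: within the allowance. This step is itself among the 87 steps counted.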